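Start at the reactant end of the path, before any bond has started to change. The step as drawn, with labels on the reacting atoms: `CC(C)C[C:5]1=[CH:6][C@@H:3](C)[S:4](=O)(=O)[CH2:7]1>>CC(C)C[C:5](/[CH:6]=[CH:3]\C)=[CH2:7].O=[S:4]=O`. The step drawn here, read from left to right, is a cheletropic loss of sulfur dioxide from a 3-sulfolene to a diene.

The reactant `CC(C)C[C:5]1=[CH:6][C@@H:3](C)[S:4](=O)(=O)[CH2:7]1` is one closed ring of five atoms. Going round it: C5, C6, C3, S4, C7, and back to C5. S4 is the sulfur of a sulfonyl group: it carries two oxygens, each drawn with a double bond, and its other two bonds go to the ring carbons C3 and C7. The ring has one carbon-carbon double bond, C5-C6.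

Now the atoms one at a time, with what each carries as drawn. C5 bears the isobutyl group, its one substituent outside the ring, joined through a methylene, with the branch point one carbon further out. C6 bears one hydrogen. C3 bears one hydrogen and a methyl group, and it is a stereocentre as drawn. C7 is a methylene with two hydrogens. So of the two carbons on sulfur, C3 carries a methyl group and C7 carries no carbon substituent, while C7 has the isobutyl-bearing C5 as its ring neighbour. C3 has the bare C6 as its neighbour.

What has to change: two bonds break, C3-S4 and C7-S4. S4 goes off with its two oxygens as sulfur dioxide, `O=S=O`. The remaining carbon chain rearranges its double bonds. C3-C6 rises to a double bond, C5-C7 rises to a double bond, and C6-C5 drops to a single bond. That gives the open-chain diene `[CH2:7]=[C:5](/[CH:6]=[CH:3]\C)CC(C)C`. Reading along it: C7 is a terminal methylene on C5, C5 keeps the isobutyl group and is bonded to C6, and C3 keeps its methyl group. In the drawn diene, C5 and that methyl group stand on the same side of C3-C6. The diene as drawn has no stereocentre.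

So, at the saddle point of this step, how far have C3-S4 and C7-S4 come?

A bond's progress is the share made of its change in Wiberg bond order from end to end of the path; the energies, electronic, in the gas phase, at B3LYP-D3(BJ)/def2-SVP, count from the minimum at the reactant end of the path. The barrier comes to 23.6 kcal/mol, the reaction energy to +5.9 kcal/mol. The saddle point in numbers: C3-S4 2.49 Å (bond order 0.25) and C7-S4 2.24 Å (bond order 0.39). The 408 steps of its class, computed alike, have a median of 54% for how far the two breaking bonds have come at the saddle point, and eight of ten lie between 50% and 58%; here it is 59% on the mean: this step lies at the upper edge of that span. Halved at the median of their reaction energies, +1.1 kcal/mol, these steps show a median of 54% at the saddle points of the half with the lower reaction energies and of 55% in the other half: in this class the two halves do not part clearly; this step is of the half with the higher reaction energies. Three classes computed alike, in the order of their median reaction energies, each with that median and with the median of how far the bonds have come at its saddle points: a Diels-Alder reaction with an alkyne as the dienophile, 78 steps: -54.9 kcal/mol, 29%; a [3,3]-sigmatropic rearrangement of an allylic cyanate or thiocyanate to an isocyanate or isothiocyanate, 162 steps: -29.8 kcal/mol, 38%; this step's class, 408 steps: +1.1 kcal/mol, 54%. On the same geometries the more reliable ωB97M-V/def2-TZVP gives this step a barrier of 39.0 kcal/mol and a reaction energy of +19.2 kcal/mol. At ωB97M-V/def2-TZVP the median reaction energy for this step's class would be about +14 kcal/mol in place of +1.1 kcal/mol.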